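A: In `O=[C:3]1[O:6][CH2:2][CH:5]=[CH:7][C@H:9]1C1CCC1` the carbonyl carbon C3 carries the exocyclic oxygen and is bonded to the ring oxygen O6. O6 is bonded to the methylene carbon C2, and C2 is bonded to C5. C5 and C7 share the ring double bond. C9 sits next to C7, closes the ring to C3 and bears the cyclobutyl group. The ring has six members.

B: Which bonds must change?

A: C9-C3 breaks and C2-O6 breaks. C3 and O6 leave as `O=[C:3]=[O:6]`, and the diene `[CH2:2]=[CH:5]/[CH:7]=[CH:9]/C1CCC1` stays behind. O6-C3, C5-C2 and C9-C7 each rise to a double bond, while C7-C5 drops to a single bond.

B: What would one expect from these structures alone?

A: The forecaster reasoned that the electrons would shift around the ring through a single cyclic transition state. It expected one concerted stage with no intermediate.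

B: Would the two breaking bonds behave alike?

A: The forecaster thought they would differ. It reasoned that stretching C9-C3 would build allylic character at C9. It argued that C2-O6 would draw its help mainly from the forming carbon dioxide, and that this help would pay off only once C9-C3 was on its way. It expected C9-C3 to change before C2-O6.

B: And the transition state?

A: The forecaster thought the lost carbon-carbon bond would be repaid only in part at that point. It expected the transition state to be central. It assumed such decarboxylations would need elevated but accessible temperatures, and it inferred its barrier from that.

B: Then let us walk the path. How are the numbers counted?

A: Throughout, energies are given in electronic energy at B3LYP-D3(BJ)/def2-SVP in the gas phase, unless something else is named, and a barrier is counted from the minimum at the reactant end of the path. For the bonds, bond orders are Wiberg bond orders in the IAO basis.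

B: Take a point on the climb. Where do C9-C3 and C2-O6 stand there?

A: 25% into the stretch of the path in which the bonds change, the electronic energy at B3LYP-D3(BJ)/def2-SVP in the gas phase stands at 27.8 kcal/mol above the minimum at the reactant end of the path; C9-C3 is 1.60 Å long (bond order 0.86), C2-O6 is 1.89 Å long (0.67).

B: Next, the top of the path. Where does it lie, and how high is it?

A: The transition state comes at 50% of the stretch of the path in which the bonds change. The blind forecast that the transition state would be central holds: judged by how far the bond changes have come, the transition state is central. The calculation gives a barrier of 38.5 kcal/mol in electronic energy above the minimum at the reactant end of the path at B3LYP-D3(BJ)/def2-SVP in the gas phase. Beside it stands a barrier of 43.9 kcal/mol in electronic energy above the minimum at the reactant end of the path at ωB97M-V/def2-TZVP//B3LYP-D3(BJ)/def2-SVP in the gas phase. On the height, the blind forecast of 38.0 kcal/mol for the barrier in electronic energy above the minimum at the reactant end of the path at B3LYP-D3(BJ)/def2-SVP in the gas phase came out 0.5 kcal/mol too low, which counts as a hit.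

B: Do the two breaking bonds move together or one after the other?

A: Each of them can be placed on the stretch. C2-O6 is half changed at 40% of the stretch of the path in which the bonds change, and C9-C3 is half changed at 56% of that stretch. C2-O6 is further along than C9-C3 at the transition state. Concerning the sequence, the blind forecast that C9-C3 would change before C2-O6 along the path does not hold: along the path C2-O6 changes before C9-C3.

B: What is left of those two bonds at the product end of the stretch?

A: Look at the same two distances once more. 99% into the stretch of the path in which the bonds change, the electronic energy at B3LYP-D3(BJ)/def2-SVP in the gas phase stands at 15.7 kcal/mol above the minimum at the reactant end of the path; C9-C3 is 2.36 Å long (bond order 0.08), C2-O6 is 2.49 Å long (0.02).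

B: And the path as a whole?

A: The blind forecast that the path would run in one stage holds: the path runs in one stage.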